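`[CH2:9]=[N+:1]=[N-:3].C[Si](C)(C)[C:2](C)=[CH2:6]>>C[Si](C)(C)[C:2]1(C)[CH2:9][N:1]=[N:3][CH2:6]1`

`[CH2:9]=[N+:1]=[N-:3].C[C:2]([N+](=O)[O-])=[CH2:6]>>C[C:2]1([N+](=O)[O-])[CH2:9][N:1]=[N:3][CH2:6]1`

Read from left to right, both reactions drawn here are of one class: each is a 1,3-dipolar cycloaddition of a diazo compound to an alkene.

The single change between the two structures lies on C2 of the alkene: the trimethylsilyl member carries a trimethylsilyl group there, and the nitro member carries a nitro group. Everything else in the two drawings is the same. In both, one partner is diazomethane, a chain of three atoms in which the methylene carbon C9 is joined to the central nitrogen N1, with its positive formal charge, and N1 to the terminal nitrogen N3, with its negative formal charge. The other partner is a substituted propene: C2 bears a methyl group beside the varied group and is double-bonded to the methylene carbon C6. Two bonds form in both members, C9-C2 and N3-C6. C9-N1 drops to a single bond, and C2-C6 drops to a single bond; no bonded pair of atoms comes apart. The varied group stands directly on a reacting atom: C2 gains the new bond to C9, and the group stays on it. Each product is a five-membered ring of C2, C9, N1, N3 and C6, a pyrazoline with a double bond between N1 and N3, in which C2 is a ring carbon bearing the methyl group and the varied group.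

At 1.0 kcal/mol or less a gap counts as too close to call; every barrier below is computed at B3LYP-D3(BJ)/def2-SVP in the gas phase; the two barriers have the same kind of zero: the separated molecules; both kinds of energy are computed on one set of geometries, optimised at B3LYP-D3(BJ)/def2-SVP, with the harmonic frequencies from there; zero-point-corrected means that the zero-point energy of the harmonic vibrations is added to the electronic energy.

In electronic energy the calculation gives 12.9 kcal/mol for the trimethylsilyl member and 9.6 kcal/mol for the nitro member; between the two lies a gap of 3.3 kcal/mol, the nitro member being the lower.

In the zero-point-corrected energy, the trimethylsilyl member has a barrier of 14.6 kcal/mol and the nitro member one of 11.7 kcal/mol; the nitro member's is the lower by 2.9 kcal/mol.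

From electronic energy to the zero-point-corrected energy the trimethylsilyl member's barrier moves by +1.7 kcal/mol and the nitro member's by +2.1 kcal/mol; with its sign, as the nitro member's barrier less the trimethylsilyl member's, the gap reads -3.3 kcal/mol and then -2.9 kcal/mol: a move of 0.4 kcal/mol.

Over 124 counted pairs, made of 143 reactions of this class, 1.9 kcal/mol is the median size of a barrier's move and 0.2 kcal/mol that of a gap's; eight of ten gaps move by 0.3 kcal/mol or less; counted over the 103 pairs whose gap is called in electronic energy: the same order in the zero-point-corrected energy in 103, the other order in none, too close to call in none; this pair is one of those counted.

With a further pair of the class in view, take the gap in electronic energy as the estimate of the gap in the zero-point-corrected energy, usually to within 0.3 kcal/mol; the barriers themselves move at least twice as far: 1.9 kcal/mol in the median against 0.2 kcal/mol; the 0.3 kcal/mol comes from the spread of the gaps' moves and says nothing of the error of the harmonic treatment.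

This pair's gap moves by 0.4 kcal/mol, beyond the allowance of 0.3 kcal/mol; and the order stands: the lower barrier is the nitro member's in electronic energy and in the zero-point-corrected energy.

How often such an estimate holds was counted on some computed cases of the class; for further cases it may hold less often.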